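We start from the bonds that have to be made, and here on the board is the drawing we read them from: `CO[C:6]([CH:5]=[CH2:2])=[CH2:9].CC/[CH:8]=[N:3]/C>>CC[C@H:8]1[CH2:2][CH:5]=[C:6](OC)[CH2:9][N:3]1C`. Two bonds form, C2-C8 and C9-N3, and no bond breaks outright. C2-C5, C6-C9 and C8-N3 each drop to a single bond, and C5-C6 rises to a double bond. C8 carries the ethyl group, N3 the methyl group and C6 the methoxy group. In the product, C8, C2, C5, C6, C9 and N3 make a ring of six atoms.

The step drawn here, read from left to right, is a hetero-Diels-Alder reaction of a diene with a heterodienophile.

We take the saddle point and the minima on both sides as optimised at B3LYP-D3(BJ)/def2-SVP, and every other level here is a single point on those geometries. The transition state is exo, with ethyl as the reference group, and its reacting atoms form a ring of six atoms. How high is the barrier at the geometry's own level? What do the other levels give? And how far does each stand from the geometry's own level?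

Unless something else is named, barriers are counted from the separated molecules and given in electronic energy, in the gas phase, at B3LYP-D3(BJ)/def2-SVP. For the geometry's own level, we write down a barrier of 23.3 kcal/mol in electronic energy above the separated molecules at B3LYP-D3(BJ)/def2-SVP in the gas phase. Next on the board comes a barrier of 33.8 kcal/mol in electronic energy above the separated molecules at B3LYP/def2-SVP//B3LYP-D3(BJ)/def2-SVP in the gas phase. Now we turn to the basis sets, and the calculation gives a barrier of 22.4 kcal/mol in electronic energy above the separated molecules at B3LYP-D3(BJ)/6-31G(d)//B3LYP-D3(BJ)/def2-SVP in the gas phase. Beside it we put a barrier of 27.1 kcal/mol in electronic energy above the separated molecules at B3LYP-D3(BJ)/def2-TZVP//B3LYP-D3(BJ)/def2-SVP in the gas phase. Two levels remain, and the first of them yields a barrier of 27.0 kcal/mol in electronic energy above the separated molecules at M06-2X/6-311+G(d,p)//B3LYP-D3(BJ)/def2-SVP in the gas phase. The second yields a barrier of 27.1 kcal/mol in electronic energy above the separated molecules at ωB97X-D/def2-SVP//B3LYP-D3(BJ)/def2-SVP in the gas phase.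

What about the product side of the step? At the geometry's own level we have a -32.2 kcal/mol reaction energy in electronic energy between the separate, relaxed molecules of the two sides at B3LYP-D3(BJ)/def2-SVP in the gas phase. Then come a -22.6 kcal/mol reaction energy in electronic energy between the separate, relaxed molecules of the two sides at B3LYP/def2-SVP//B3LYP-D3(BJ)/def2-SVP in the gas phase and a -31.2 kcal/mol reaction energy in electronic energy between the separate, relaxed molecules of the two sides at B3LYP-D3(BJ)/6-31G(d)//B3LYP-D3(BJ)/def2-SVP in the gas phase. Next we write a -23.8 kcal/mol reaction energy in electronic energy between the separate, relaxed molecules of the two sides at B3LYP-D3(BJ)/def2-TZVP//B3LYP-D3(BJ)/def2-SVP in the gas phase and a -33.0 kcal/mol reaction energy in electronic energy between the separate, relaxed molecules of the two sides at M06-2X/6-311+G(d,p)//B3LYP-D3(BJ)/def2-SVP in the gas phase. The row on the board ends with a -39.8 kcal/mol reaction energy in electronic energy between the separate, relaxed molecules of the two sides at ωB97X-D/def2-SVP//B3LYP-D3(BJ)/def2-SVP in the gas phase.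

Now we set the barriers against the geometry's own level, in the same order. Dispersion comes up at the start: at B3LYP-D3(BJ)/def2-SVP, in electronic energy, the D3(BJ) dispersion term lowers the barrier, counted from the separated molecules, by 10.5 kcal/mol. On to the basis sets: with B3LYP-D3(BJ)/def2-SVP as the reference, B3LYP-D3(BJ)/6-31G(d)//B3LYP-D3(BJ)/def2-SVP moves the barrier, counted from the separated molecules, by no more than 0.9 kcal/mol, in electronic energy in the gas phase: the two values count as about the same. Next on the board, with B3LYP-D3(BJ)/def2-SVP as the reference, B3LYP-D3(BJ)/def2-TZVP//B3LYP-D3(BJ)/def2-SVP gives a barrier, counted from the separated molecules, that is 3.8 kcal/mol higher, in electronic energy in the gas phase. For the two remaining levels, with B3LYP-D3(BJ)/def2-SVP as the reference, M06-2X/6-311+G(d,p)//B3LYP-D3(BJ)/def2-SVP gives a barrier, counted from the separated molecules, that is 3.7 kcal/mol higher, in electronic energy in the gas phase. And to close the row, with B3LYP-D3(BJ)/def2-SVP as the reference, ωB97X-D/def2-SVP//B3LYP-D3(BJ)/def2-SVP gives a barrier, counted from the separated molecules, that is 3.8 kcal/mol higher, in electronic energy in the gas phase.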